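`C[Si](C)(C)/[CH:9]=[CH:1]/[CH2:6][B:5](Cl)Cl>>C[Si](C)(C)[C@H:9]([CH:1]=[CH2:6])[B:5](Cl)Cl`

`N#Cc1cccc(/[CH:9]=[CH:1]/[CH2:6][B:5](Cl)Cl)c1>>N#Cc1cccc([C@H:9]([CH:1]=[CH2:6])[B:5](Cl)Cl)c1`

Taken from left to right as drawn, the one reaction is a 1,3-borotropic shift of an allylboron compound and so is the other.

Same skeleton in both reactions: a three-carbon chain C9, C1, C6 and a boron atom B5 carrying two chlorines. Left-hand side of each: B5 hangs on the methylene carbon C6, C1 and C9 share the double bond, and C9 carries the group that varies. Right-hand side of each: a terminal vinyl unit on C9, which now holds B5, with one configuration drawn at that carbon. The bond changes are the same for both: B5-C9 forms and B5-C6 breaks; C6-C1 rises to a double bond and C1-C9 drops to a single bond.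

The one change from member to member is the group on C9. In the trimethylsilyl member it is a trimethylsilyl group, bonded through silicon. In the 3-cyanophenyl member it is a benzene ring, bonded through a ring carbon, with a cyano group at the meta position. On both sides of both reactions, the silicon or the ring carbon is bonded directly to C9, an atom whose bonds change: on the left a carbon of the double bond, on the right the carbon holding boron. The cyano group stands further off, out on the ring.

One definition serves both members: right-hand side less left-hand side, taken between the reactant and the product, each at its lowest located minimum; only the medium changes; the reaction energies stay electronic and at B3LYP-D3(BJ)/def2-SVP; reaction energies are ranked with their signs, the more negative being the lower, and not ranked at 1.0 kcal/mol or less apart; the structures of reactants and products were optimised once, in the gas phase, and both media use them.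

The reaction energies in the gas phase are -5.6 kcal/mol (the trimethylsilyl member) and 6.1 kcal/mol (the 3-cyanophenyl member): the trimethylsilyl member is lower in reaction energy by 11.7 kcal/mol.

In a conductor-like polarizable continuum model of acetonitrile, -5.9 kcal/mol is computed as the reaction energy of the trimethylsilyl member, 6.5 kcal/mol as that of the 3-cyanophenyl member; the two differ by 12.4 kcal/mol, with the trimethylsilyl member the lower.

The 3-cyanophenyl member's reaction energy less the trimethylsilyl member's equals the energy of an exchange on paper, in which the 3-cyanophenyl member's reaction runs forwards and the trimethylsilyl member's backwards.

The shifts from the gas phase to the conductor-like model of acetonitrile are -0.3 kcal/mol (the trimethylsilyl member) and +0.4 kcal/mol (the 3-cyanophenyl member); the difference reads +11.7 kcal/mol in the gas phase and +12.4 kcal/mol in the conductor-like model of acetonitrile and so changes by 0.7 kcal/mol.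

The count for this class covers 88 pairs built from 89 reactions: signs aside, the median is 0.3 kcal/mol for a reaction energy's shift and 0.4 kcal/mol for a difference's change, and 0.7 kcal/mol bounds the change in eight pairs out of ten; for the 69 pairs that can be ranked in the gas phase, the ranking in the conductor-like model of acetonitrile is the same in 68, reversed in none and too close to call in 1; this pair was itself counted.

For a pair of the class that was not counted, no correction is applied: the difference in the gas phase is taken over in the conductor-like model of acetonitrile, and eight times out of ten that misses by 0.7 kcal/mol or less; of the 69 ranked pairs the ranking survives in 68; here the difference is no steadier than a single reaction energy, whose median shift is 0.3 kcal/mol against 0.4 kcal/mol; what is measured is the change of medium, not the error of the continuum model.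

This pair's own difference changes by 0.7 kcal/mol between the two settings, within the rule's 0.7 kcal/mol; the trimethylsilyl member stays the lower member, in the gas phase and in the conductor-like model of acetonitrile.

How often such an estimate holds was counted on some computed cases of the class; for further cases it may hold less often.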